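`Fc1ccc(/[CH:7]=[S+:4]/[O-:1])cc1.C[C:2]#[C:8]Br`

Notes to self on the sulfine step. The ring in which the bonds change has five atoms: O1, S4 and C7 from the sulfine, C2 and C8 from the alkyne. The reaction as drawn: `Fc1ccc(/[CH:7]=[S+:4]/[O-:1])cc1.C[C:2]#[C:8]Br>>C[C:2]1=[C:8](Br)[O:1][S:4][C@H:7]1c1ccc(F)cc1`. The step drawn here, read from left to right, is a 1,3-dipolar cycloaddition of a sulfine (a thiocarbonyl oxide) to an alkyne.

Reading the left side: `[O-:1]/[S+:4]=[CH:7]/c1ccc(F)cc1` has C7 doubly bonded to S4, and S4 singly bonded to O1. The formal plus charge sits on S4, the formal minus charge on O1. C7 carries a hydrogen and a benzene ring with fluorine para to C7. The other partner, `C[C:2]#[C:8]Br`, has the triple bond C2-C8, with a methyl group on C2 and bromine on C8.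

Now the right side, `C[C:2]1=[C:8](Br)[O:1][S:4][C@H:7]1c1ccc(F)cc1`: C7 is joined to C2 and O1 is joined to C8, so a ring closes through O1, S4, C7, C2 and C8. C7-C2 and O1-C8 are the two new bonds. C7-S4 drops to a single bond. C2-C8 ends as a double bond in the ring, with the methyl group still on C2 and bromine still on C8. O1-S4 is drawn single on both sides, and the formal charges on S4 and O1 are gone. C7 is a stereocentre in the drawing.

Bookkeeping for these notes: energies are given in electronic energy at B3LYP-D3(BJ)/def2-SVP in the gas phase, unless something else is named, and a barrier is counted from the complex of the two partners. Also, bond orders are Wiberg bond orders in the IAO basis and charges are IAO charges.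

Where does the transition state lie? The transition state lies at 37% of the stretch of the path in which the bonds change. Judged by how far the bond changes have come, the transition state is early.

At that saddle point the atoms to look at are C7 and C2 on the one hand, O1 and C8 on the other. 37% into the stretch of the path in which the bonds change, the electronic energy at B3LYP-D3(BJ)/def2-SVP in the gas phase stands at 18.1 kcal/mol above the complex of the two partners; C7-C2 is 2.31 Å long (bond order 0.29), O1-C8 is 2.13 Å long (0.29).

How high is the barrier? The calculation has an 18.1 kcal/mol barrier in electronic energy above the complex of the two partners at B3LYP-D3(BJ)/def2-SVP in the gas phase. Right beside it stands a 25.7 kcal/mol barrier in electronic energy above the complex of the two partners at ωB97M-V/def2-TZVP//B3LYP-D3(BJ)/def2-SVP in the gas phase.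

Do the two new bonds change together or one after the other? C7-C2 and O1-C8 are about equally far along at the transition state. C7-C2 reaches half of its change at 52% of the stretch of the path in which the bonds change, and O1-C8 reaches half of its change at 55% of that stretch.

In how many stages do the bonds change? Along the path the bonds change in one stage.

C7 and O1 are the atoms to keep watching, with C2 and C8 as their new neighbours. 96% into the stretch of the path in which the bonds change, the electronic energy at B3LYP-D3(BJ)/def2-SVP in the gas phase stands at 35.6 kcal/mol below the complex of the two partners; C7-C2 is 1.67 Å long (bond order 0.91), O1-C8 is 1.41 Å long (1.01).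

At 96% of that stretch the path is not yet at its end: the energy there lies 21.5 kcal/mol above the minimum at the product end of the path. The whole step has a reaction energy in electronic energy between the minima at the two ends of the path at B3LYP-D3(BJ)/def2-SVP in the gas phase that comes to -57.1 kcal/mol. Oxidised sulfur needs a larger basis than def2-SVP. On the same geometries the more reliable ωB97M-V/def2-TZVP gives this step a reaction energy of -50.3 kcal/mol.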